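The forecaster thought at once of what would move between the two ends of this step. Drawn with labels on the reacting atoms, the step is `C/[N:1]=[C:8](\c1ccccn1)[O:7][c:4]1ccccc1>>C[N:1]([C:8](c1ccccn1)=[O:7])[c:4]1ccccc1`. The step drawn here, read from left to right, is a Chapman rearrangement. In the reactant N1 bears a methyl group and is double-bonded to C8, and C8 also carries a pyridine ring and O7, which links it to the phenyl ring through C4. In the product N1 holds the methyl group, C8 and C4, while O7 stands on C8 as a carbonyl oxygen. As drawn, C4-N1 forms and C4-O7 breaks, C8-N1 drops to a single bond and O7-C8 rises to a double bond.

The forecaster reasoned that the phenyl ring would migrate within the molecule, with C4 as the migrating atom. It pictured a concerted substitution at C4, with N1 attacking in a cyclic arrangement of N1, C8, O7 and C4. The forecaster argued that O7 could not depart freely, and that this should raise the barrier. It judged that N1 with its methyl group would be a reasonable nucleophile, but that the geometry would constrain its lone pair. The forecaster thought that a phenyl ring with no electron-withdrawing substituent would leave C4 unactivated. The pyridyl group on C8 was thought to lower the barrier a little. The forecaster concluded that the cyclic geometry would force the forming and breaking bonds toward equal lengths, and that the transition state would be central.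

The calculation locates a saddle point with a single imaginary frequency of 602i cm-1. Geometry comes next, beginning with the oxygen side of C4, where the path starts from C4-O7 measuring 1.38 Å at the reactant end of the path. The optimised transition state has C4-O7 measuring 1.70 Å at the transition state, and the forecast of 1.95 Å for C4-O7 is 0.25 Å longer than the calculated value. The nitrogen side of the amide has C4-N1 measuring 1.43 Å at the product end of the path. At the saddle point itself the structure shows C4-N1 measuring 1.84 Å at the transition state. The forecast of 1.95 Å for C4-N1 is 0.11 Å longer than the calculated value and counts as a hit.

The energy of the step is the next question. Barriers are counted from the minimum at the reactant end of the path; unless something else is named they are given in electronic energy, in the gas phase, at ωB97X-D/def2-SVP//B3LYP-D3(BJ)/def2-SVP. Across the whole step the calculation gives a -19.8 kcal/mol reaction energy in electronic energy between the minima at the two ends of the path at ωB97X-D/def2-SVP//B3LYP-D3(BJ)/def2-SVP in the gas phase. Continuum media enter through two comparisons. Going from the gas phase to the SMD (solvation model based on density) continuum model of acetonitrile at B3LYP-D3(BJ)/def2-SVP, in electronic energy, lowers the barrier, counted from the reactant at its lowest located minimum, by 1.9 kcal/mol. Going from the gas phase to the SMD (solvation model based on density) continuum model of toluene at B3LYP-D3(BJ)/def2-SVP, in electronic energy, lowers the barrier, counted from the reactant at its lowest located minimum, by 1.4 kcal/mol. For the gas-phase barrier across functionals and basis sets, with the saddle point and the minima on both sides kept as optimised at B3LYP-D3(BJ)/def2-SVP, the barrier in electronic energy above the minimum at the reactant end of the path in the gas phase comes to 39.1 kcal/mol at B3LYP-D3(BJ)/def2-SVP, 38.4 kcal/mol at B3LYP-D3(BJ)/def2-TZVP, 36.9 kcal/mol at PBE0-D3(BJ)/def2-TZVP, 39.2 kcal/mol at ωB97X-D/def2-TZVP and 39.8 kcal/mol at ωB97X-D/def2-SVP. The blind forecast of 44.0 kcal/mol for the barrier in electronic energy above the minimum at the reactant end of the path at ωB97X-D/def2-SVP//B3LYP-D3(BJ)/def2-SVP in the gas phase lies 4.2 kcal/mol over the calculated value.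

The look of the transition state remains. By bond order is meant the Wiberg bond order in the IAO basis, by charge the IAO charge, at B3LYP-D3(BJ)/def2-SVP. Around C4 the transition state carries C4-N1 with a bond order of 0.51 at the transition state and C4-O7 with a bond order of 0.57. Between O7, C8 and N1 it has O7-C8 with a bond order of 1.24 and C8-N1 with a bond order of 1.56. On O7 the structures give a charge of -0.33 e on O7 at the reactant end of the path and a charge of -0.41 e on O7 at the transition state. On N1 they give a charge of -0.31 e on N1 at the reactant end of the path and a charge of -0.21 e on N1 at the transition state. Set against the two ends of the path, C4-N1 has made 50% of its change in bond order, and C4-O7 has made 42% of its change in bond order. Turning to the motion across the saddle point, C4-N1 makes up 45% of the stretching of the two forming and breaking bonds in the imaginary mode, and C4-O7 makes up 55% of the stretching of the two forming and breaking bonds in the imaginary mode. On average the two forming and breaking bonds stand at 46% of their change in bond order at the transition state, with a synchronicity of 0.91 at the transition state. The blind forecast that the transition state would be central holds: this is a central transition state.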